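`COc1ccc([N:1]2[CH2:7][C:4]2(C#N)C#N)cc1`

A: What does exchanging the aryl group on N1 do to the barrier for opening a three-membered ring?

B: Which ring, and which bonds change?

A: Take `COc1ccc([N:1]2[CH2:7][C:4]2(C#N)C#N)cc1` and `N#C[C:4]1(C#N)[CH2:7][N:1]1c1ccc(C(F)(F)F)cc1`. In both, the ring consists of N1, C7 and C4, and C4 carries two cyano groups, while C7 is a plain methylene carbon. C4-C7 breaks, and N1-C7 rises to a double bond. The ring opens to `C=[N+](c1ccc(OC)cc1)[C-](C#N)C#N` in the one case and to `C=[N+](c1ccc(C(F)(F)F)cc1)[C-](C#N)C#N` in the other.

B: Where does the exchanged group stand relative to those atoms?

A: Directly on N1, a reacting atom. One member has 4-methoxyphenyl there, the other 4-(trifluoromethyl)phenyl. Both ends of the breaking bond C4-C7 are neighbours of N1 in the ring, and nothing else differs between the two molecules.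

B: That leaves three open questions. How high is each barrier, what happens at each transition state, and where does each step end? Start with the barriers.

A: Energies are given in electronic energy at ωB97M-V/def2-TZVP//B3LYP-D3(BJ)/def2-SVP in the gas phase, unless something else is named, and a barrier is counted from the reactant at its lowest located minimum. In the calculation, from the 4-(trifluoromethyl)phenyl member to the 4-methoxyphenyl member the barrier in electronic energy above the reactant at its lowest located minimum at ωB97M-V/def2-TZVP//B3LYP-D3(BJ)/def2-SVP in the gas phase goes down by 1.5 kcal/mol, from 33.2 kcal/mol to 31.7 kcal/mol.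

B: Now the breaking bond. How long is C4-C7 at each saddle point?

A: Setting the two optimised structures side by side, C4-C7 at the transition state of the 4-(trifluoromethyl)phenyl member, 2.02 Å, and that bond at the transition state of the 4-methoxyphenyl member, 1.99 Å, are about the same.

B: And where does each saddle point stand on the way from ring to open form?

A: The bond orders are of Wiberg's kind, in the IAO basis, at B3LYP-D3(BJ)/def2-SVP. On that footing, the transition state is central in both members.

B: What about the open forms themselves, relative to their rings?

A: For the end of the step, the calculation has this comparison: the reaction energy in electronic energy between the separate, relaxed molecules of the two sides at ωB97M-V/def2-TZVP//B3LYP-D3(BJ)/def2-SVP in the gas phase for the 4-methoxyphenyl member, 5.1 kcal/mol, is lower than that for the 4-(trifluoromethyl)phenyl member, 8.1 kcal/mol.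

B: And the barriers at the level used for the geometries?

A: There, the barrier in electronic energy above the reactant at its lowest located minimum at B3LYP-D3(BJ)/def2-SVP in the gas phase for the 4-methoxyphenyl member, 23.8 kcal/mol, is lower than that for the 4-(trifluoromethyl)phenyl member, 25.0 kcal/mol.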